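On seeing `[H]/[N:9]=[CH:6]/N.[H]/N=C\N(C)C[CH3:1]>>[H]/N=C\N(C)C[CH2:1][CH:6](N)[NH2:9]`, the forecaster reasoned that a carbon-hydrogen bond adds directly across a carbon-nitrogen double bond. Partner A is `[H]/N=C\N(C)C[CH3:1]`, which bears C1 and H1, and partner B is `[H]/[N:9]=[CH:6]/N`, which bears C6 and N9. In the drawing, C1 is the methyl carbon of the ethyl group on the tertiary nitrogen of partner A, and H1 is one of its hydrogens. In partner B, C6 carries an amino group and a double bond to N9. Two bonds form, C6-C1 and N9-H1, and one breaks, C1-H1, while C6-N9 drops to a single bond. At the transition state the reacting atoms C1, H1, N9 and C6 form a ring of four atoms.

The forecaster judged that nothing in partner A would make C1 special. It reasoned that the saturated chain would offer no conjugation to ease the stretching of C1-H1. It argued that a four-centred transfer of hydrogen with simultaneous carbon-carbon bond formation would be orbitally unfavourable. The barrier was expected to lie in the range of thermally forbidden additions of saturated bonds. The forecaster pictured C1-H1 as strongly stretched at the transition state, and it pictured C6-C1 as partly formed but still long. It reasoned that carbon-carbon bonds would form late in such group transfers. It also reasoned that trading a pi bond and a carbon-hydrogen bond for a carbon-carbon and a nitrogen-hydrogen bond would be roughly thermoneutral to mildly exothermic. The forecaster concluded that the transition state would stand about midway along the path.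

The height of the climb is the next question. What follows is electronic energy at ωB97M-V/def2-TZVP on geometries from B3LYP-D3(BJ)/def2-SVP in the gas phase wherever nothing else is named, with each barrier counted from the separated molecules. With the saddle point and the minima on both sides kept as optimised at B3LYP-D3(BJ)/def2-SVP, the barrier in electronic energy above the separated molecules in the gas phase comes to 65.2 kcal/mol at B3LYP-D3(BJ)/def2-SVP, 69.0 kcal/mol at M06-2X/def2-TZVP and 68.1 kcal/mol at ωB97M-V/def2-TZVP. The blind forecast of 72.0 kcal/mol for the barrier in electronic energy above the separated molecules at ωB97M-V/def2-TZVP//B3LYP-D3(BJ)/def2-SVP in the gas phase was 3.9 kcal/mol too high.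

The energy of the saddle point can be divided between the two molecules. The 131.6 kcal/mol of electronic energy to distort partner A, the 8.5 kcal/mol of electronic energy to distort partner B and the electronic interaction energy of -74.9 kcal/mol between them add up to the barrier of 65.2 kcal/mol in electronic energy above the separated molecules at B3LYP-D3(BJ)/def2-SVP in the gas phase. For the frontier orbitals, the gap from the HOMO of partner A to the LUMO of partner B at B3LYP-D3(BJ)/def2-SVP, 7.0 eV, is smaller than the gap from the HOMO of partner B to the LUMO of partner A at B3LYP-D3(BJ)/def2-SVP, 7.5 eV.

The geometry comes next, starting with the bond that has to break. The calculation has C1-H1 at 1.10 Å at the reactant end of the path and C1-H1 at 2.46 Å at the transition state. The forecast of 1.45 Å for C1-H1 was 1.01 Å too short. The new carbon-carbon bond shows C6-C1 at 3.08 Å, against C6-C1 at 1.54 Å at the product end of the path. The blind forecast of 2.15 Å for C6-C1 at the transition state was 0.93 Å too short. The new bond to nitrogen has N9-H1 at 1.03 Å, next to N9-H1 at 1.02 Å at the product end of the path.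

The electrons can be followed as well. For what comes now, the bond orders are of Wiberg's kind, in the IAO basis and the charges are IAO charges, at B3LYP-D3(BJ)/def2-SVP. The calculation sets a charge of -0.39 e on C1 at the reactant end of the path beside a charge of -0.80 e on C1 at the transition state. The migrating hydrogen carries a charge of 0.14 e on H1 at the reactant end of the path and then a charge of 0.29 e on H1 at the transition state. The optimised structure has a C1-H1 bond order of 0.05, an N9-H1 bond order of 0.83 and a C6-C1 bond order of 0.08. Within partner B, the drawn double bond shows a C6-N9 bond order of 1.36.

How far each bond has come is the last question. C1-H1 stands at 96% of its change in bond order, and N9-H1 stands at 90% of its change in bond order. C6-C1 stands at 8% of its change in bond order. As for the sequence, along the path C1-H1 changes before C6-C1, and along the path C1-H1 and N9-H1 change together. Along the path the bonds change in one stage. On average the three forming and breaking bonds stand at 65% of their change in bond order at the transition state. The blind forecast that the transition state would be central does not hold: this is a late transition state.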